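The first thought on seeing these structures goes to the outer peroxide oxygen, the one that has to travel: `CC(C)C[CH:8]=[CH2:9].FC(F)(F)[C:7](=[O:3])[O:10][OH:5]>>CC(C)C[C@H:8]1[CH2:9][O:5]1.FC(F)(F)[C:7]([OH:3])=[O:10]`.

The step drawn here, read from left to right, is an epoxidation of an alkene by a peracid (the Prilezhaev reaction).

Partner A is `[CH2:9]=[CH:8]CC(C)C`, which bears C8 and C9, and partner B is `[O:3]=[C:7]([O:10][OH:5])C(F)(F)F`, which bears H5, O3, O5, C7 and O10.

What does the drawing demand? It asks for three new bonds, C9-O5, C8-O5 and H5-O3, and for two broken ones, O5-H5 and O5-O10. One product holds a three-membered ring of two carbons and one oxygen. The isobutyl group stays on C8, and C9 is the bare methylene end.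

How high should the climb be, for somebody who has only these drawings? The forecaster reasoned that the trifluoromethyl group on C7 would make O5 more electrophilic. The forecaster thought that the departing carboxylate would be a far better leaving group as well. The forecaster judged the alkene only modestly electron-rich, and it thought the isobutyl group would help a little by donation. The forecaster concluded that the barrier should stand below that of an ordinary alkyl peracid.

And the look of the saddle point? The forecaster argued that an exothermic step with a highly electrophilic oxygen should reach its transition state early. The forecaster thought that the forming carbon-oxygen bonds would still be long at that point. The forecaster expected O5 to approach the less substituted C9 a bit more closely than the alkyl-bearing C8. The forecaster pictured H5 still essentially on O5, and it expected that hydrogen to be only beginning to lean toward O3.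

Now the calculation, and with it the question of height. Unless something else is named, barriers are counted from the separated molecules and given in electronic energy with zero-point energy, in the gas phase, at PBE0-D3(BJ)/def2-TZVP//B3LYP-D3(BJ)/def2-SVP.

Which orbitals face each other across the smaller gap? Partner A offers the HOMO of partner A at -7.0 eV at B3LYP-D3(BJ)/def2-SVP, and partner B offers the LUMO of partner B at -1.7 eV at B3LYP-D3(BJ)/def2-SVP. The gap from the HOMO of partner B to the LUMO of partner A at B3LYP-D3(BJ)/def2-SVP, 9.0 eV, is larger than the gap from the HOMO of partner A to the LUMO of partner B at B3LYP-D3(BJ)/def2-SVP, 5.3 eV.

What does the step release from end to end? The computed answer is a -52.4 kcal/mol reaction energy in electronic energy with zero-point energy between the separate, relaxed molecules of the two sides at PBE0-D3(BJ)/def2-TZVP//B3LYP-D3(BJ)/def2-SVP in the gas phase.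

Does a surrounding medium move the climb? At B3LYP-D3(BJ)/def2-SVP, in electronic energy, a conductor-like polarizable continuum model of acetonitrile in place of the gas phase lowers the barrier, counted from the separated molecules, by 2.3 kcal/mol. At B3LYP-D3(BJ)/def2-SVP, in electronic energy, a conductor-like polarizable continuum model of toluene in place of the gas phase lowers the barrier, counted from the separated molecules, by 1.1 kcal/mol.

And the height itself, across the methods tried? One set of structures, the saddle point and the minima on both sides as optimised at B3LYP-D3(BJ)/def2-SVP, gives a barrier in electronic energy with zero-point energy above the separated molecules in the gas phase of 5.4 kcal/mol at B3LYP-D3(BJ)/def2-SVP, 8.6 kcal/mol at B3LYP/6-31G(d), 3.6 kcal/mol at B3LYP-D3(BJ)/6-31G(d), 16.7 kcal/mol at ωB97M-V/def2-TZVP and 11.0 kcal/mol at PBE0-D3(BJ)/def2-TZVP. The blind forecast of 12.0 kcal/mol for the barrier in electronic energy with zero-point energy above the separated molecules at PBE0-D3(BJ)/def2-TZVP//B3LYP-D3(BJ)/def2-SVP in the gas phase proved 1.0 kcal/mol too high, which counts as a hit.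

Next come the distances at the saddle point, beginning with the substituted alkene carbon. The path runs in one stage. The optimised structure has a C8-O5 distance of 1.45 Å at the product end of the path and a C8-O5 distance of 2.24 Å at the transition state. The forecast of 2.10 Å for C8-O5 proved 0.14 Å too short, which counts as a hit.

The methylene end comes next, where the structure shows a C9-O5 distance of 2.07 Å and a C9-O5 distance of 1.43 Å at the product end of the path.

What of the hydrogen on the travelling oxygen? Its bond stands at an O5-H5 distance of 0.99 Å at the reactant end of the path and an O5-H5 distance of 1.00 Å at the transition state. The forecast of 1.02 Å for O5-H5 proved 0.02 Å too long, which counts as a hit.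

Two more distances complete the geometry of the oxygen transfer. The link between the peroxide oxygens goes from an O5-O10 distance of 1.43 Å at the reactant end of the path to an O5-O10 distance of 1.80 Å at the transition state. Around O3 the saddle point has an H5-O3 distance of 1.75 Å.

The remaining questions concern the electrons. By bond order is meant the Wiberg bond order in the IAO basis, by charge the IAO charge, at B3LYP-D3(BJ)/def2-SVP.

What do the bonds to the travelling oxygen look like in these terms? The bond order of C8-O5 at the transition state, 0.22, is smaller than that of C9-O5, 0.30. The bond order of O5-H5 at the transition state, 0.75, is larger than that of O5-O10, 0.54.

What has happened to the bonds that stand on both sides of the drawing? Inside the alkene unit the saddle point has a bond order of 1.57 for C9-C8 at the transition state. In the acid part it has a bond order of 1.33 for O10-C7 and a bond order of 1.63 for C7-O3.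

Where does the charge go? The atom O10 carries a charge of -0.13 e on O10 at the reactant end of the path and a charge of -0.30 e on O10 at the transition state. At C9 the pair of values is a charge of -0.31 e on C9 at the reactant end of the path and a charge of -0.19 e on C9 at the transition state.

Last comes the position of the saddle point along the path. Of the new bonds to the alkene carbons, C9-O5 stands at 32% of its change in bond order, and C8-O5 stands at 23% of its change in bond order. H5-O3 stands at 11% of its change in bond order. Of the two bonds that break, O5-O10 stands at 44% of its change in bond order, and O5-H5 stands at 4% of its change in bond order. The several forming and breaking bonds have made 23% of their change in bond order on average. The saddle point carries a synchronicity of 0.67 at the transition state. The blind forecast that the transition state would be early holds: this is an early transition state.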